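The question is how far the barrier of the step `C[C:8]1(C)[CH2:5][O:1][C@@H:4]1N>>C[C:8](C)=[CH:4]N.[O:1]=[CH2:5]` depends on the kind of calculation, and what to allow for on a next step of its kind. In the reactant `C[C:8]1(C)[CH2:5][O:1][C@@H:4]1N`, two methyl groups sit on C8, an amino group and one hydrogen sit on C4, and C5 is a methylene group bonded to C8 and O1. In this step, as in every member of its class, a carbon-carbon bond breaks, a carbon-oxygen bond breaks, a carbon-carbon single bond becomes a double bond and a carbon-oxygen single bond becomes a double bond; the members are steps that start from one molecule, all from two public data sets and recomputed here. Of a structure only the changing bonds, and which of them have an atom in common, decide on membership; 9 non-hydrogen atoms is the largest member's size. The reactant is a saturated four-membered ring of three carbons and one oxygen, with C4 drawn as a stereocentre and bonded to both O1 and C8. C8 carries no hydrogen, and its four bonds go to the two methyl groups, C4 and C5. C8-C5 and C4-O1 are the two ring bonds that share no atom, and both break. At the saddle point the reacting atoms form a ring of four atoms. C8-C4 rises to a double bond in the enamine `C[C:8](C)=[CH:4]N`, whose C8 now bears the two methyl groups alone beside that double bond. C5-O1 rises to a double bond in formaldehyde `C=O`. Geometries from B3LYP-D3(BJ)/def2-SVP; on them electronic energies in the gas phase, barriers from the minimum at the reactant end of the path. The barrier of this step: 45.7 kcal/mol at B3LYP/def2-SVP; 45.0 kcal/mol at B3LYP-D3(BJ)/def2-SVP; the move, -0.7 kcal/mol. The class's own record, 99 steps computed alike: a median move of -0.5 kcal/mol, eight of ten from -0.8 kcal/mol to -0.2 kcal/mol: this step lies inside that span. The barrier at B3LYP-D3(BJ)/def2-SVP of a next step computed alike is estimated by its barrier at B3LYP/def2-SVP with the class's median added, give or take 0.3 kcal/mol: the sum lay that near in eight of ten or more of the steps counted. This step's own barriers, 45.7 kcal/mol at B3LYP/def2-SVP and 45.0 kcal/mol at B3LYP-D3(BJ)/def2-SVP, differ by 0.7 kcal/mol; with the median added the sum reads 45.2 kcal/mol and misses by 0.2 kcal/mol: within the allowance. This step is one of the 99 steps counted.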